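How does the ring in `CCC[C:2]1=[C:7](Cl)[CH2:9][C:6](=[O:4])[CH2:5]1>>CCC[C:2]([C:7](Cl)=[CH2:9])=[CH2:5].[C-:6]#[O+:4]` lose carbon monoxide, and how high is the barrier for that step?

Start with the bonds that have to be made and broken. Two bonds break, C9-C6 and C5-C6, and both of them end at C6, the carbonyl carbon. No bond forms between atoms that were apart in the reactant; everything else is a change of bond order along bonds that already exist. C9-C7 rises to a double bond, and C2-C5 rises to a double bond. C7-C2 drops to a single bond. C6-O4 rises to a triple bond.

Now walk round the reactant, `CCC[C:2]1=[C:7](Cl)[CH2:9][C:6](=[O:4])[CH2:5]1`. It is a five-membered ring made of C2, C7, C9, C6 and C5. C2 carries the propyl chain, C7 carries the chlorine, and the ring's double bond joins these two carbons. C9 is a methylene group linking C7 to C6, and C5 is a methylene group linking C2 to C6. O4 is the carbonyl oxygen on C6.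

Check the count at each carbon. C9 parts from C6 and takes a second bond to C7, while C5 parts from C6 and takes a second bond to C2. C7 and C2 each trade their double bond to one another for a double bond to a methylene neighbour, so each stays at four bonds. The bonds to the chlorine and to the propyl chain stay as drawn.

What remains of the ring is an open chain of four carbons, C9, C7, C2 and C5: the diene `CCC[C:2]([C:7](Cl)=[CH2:9])=[CH2:5]`, with a methylene group at each end. The other fragment is carbon monoxide, `[C-:6]#[O+:4]`, made of C6 and O4.

That leaves the height of the saddle point between the ring and these two fragments.

Each number in a solvent rests on single points at the gas-phase geometries, in electronic energy at B3LYP-D3(BJ)/def2-SVP, and is set against the gas phase; the barrier is counted from the minimum at the reactant end of the path; up to 0.5 kcal/mol counts as about the same. The calculation finds for this step a barrier of 55.2 kcal/mol in the gas phase. Acetonitrile raises the barrier by 2.1 kcal/mol in the conductor-like model and raises it by 4.2 kcal/mol in SMD. Toluene raises the barrier by 1.2 kcal/mol in the conductor-like model and raises it by 3.4 kcal/mol in SMD. Of the two solvents in the conductor-like model, acetonitrile gives the higher barrier, by 0.9 kcal/mol. The charges are IAO charges. The labelled atoms are the ring atoms C2, C7, C9, C6 and C5 and the carbonyl oxygen O4 as drawn; at them C9-C6 and C5-C6 break, C9-C7 and C2-C5 rise to double bonds, C7-C2 drops to a single bond and C6-O4 rises to a triple bond. The labelled atoms bear 0.41 e less charge, whatever its sign, at the transition state than at the reactant end of the path. Take 100 steps computed alike whose labelled atoms bear over 0.10 e less charge, signs aside, at the transition state: acetonitrile in the conductor-like model lowers the barrier in 31 of them, leaves it about the same in 36 and raises it in 33; this step is among the 33 with the higher barrier; in SMD acetonitrile raises this step's barrier.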